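`CC(C)/[C:4](C)=[S+:7]/[O-:9].COC(=O)[CH:8]=[CH2:6]`

Which bonds change, and between which atoms, in the step between this sulfine and methyl acrylate?

On the sulfine, C4 carries a methyl group and an isopropyl group and is doubly bonded to S7. S7 bears a positive formal charge and is singly bonded to O9, which bears the negative one. Across C4-S7, O9 is drawn on the side of the methyl group, opposite the isopropyl group. On the alkene, C8 carries the methyl ester group and one hydrogen, and C6 is a methylene end doubly bonded to C8. The reaction as drawn is `CC(C)/[C:4](C)=[S+:7]/[O-:9].COC(=O)[CH:8]=[CH2:6]>>COC(=O)[C@H:8]1[C@@:4](C)(C(C)C)[S:7][O:9][CH2:6]1`. The step drawn here, read from left to right, is a 1,3-dipolar cycloaddition of a sulfine (a thiocarbonyl oxide) to an alkene.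

Two bonds form, and each joins an end of the sulfine to an end of the alkene. The new bond C4-C8 links the carbon with the methyl and isopropyl groups to the carbon with the ester group. The new bond O9-C6 links the negatively charged oxygen to the methylene end. C4-S7 drops to a single bond, and C8-C6 drops to a single bond. S7-O9 is drawn as a single bond on both sides of the arrow. At the saddle point the reacting atoms form a ring of five atoms, and the transition state is endo, with the ester carbonyl group s-cis to the reacting C8-C6 double bond.

The product is a neutral five-membered ring in which sulfur and oxygen are neighbours. C4 now bears four different groups, and so does C8, which keeps its ester group and its hydrogen. Both are drawn as stereocentres with defined configurations.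

On geometries from B3LYP-D3(BJ)/def2-SVP throughout: electronic energies in the gas phase, with barriers from the separated molecules. At B3LYP/def2-SVP this step's barrier is 19.1 kcal/mol, at B3LYP-D3(BJ)/def2-SVP 7.1 kcal/mol: a move by -12.0 kcal/mol. Among the 423 steps of its class computed alike the median move is -10.3 kcal/mol; between -12.4 kcal/mol and -8.1 kcal/mol lie eight of ten: this step lies inside that span. For a next step of this class computed alike: add the class's median to the barrier at B3LYP/def2-SVP and allow for 2.2 kcal/mol: so near the sum came to the barrier at B3LYP-D3(BJ)/def2-SVP in eight of ten or more of these steps. On this step itself 19.1 kcal/mol with the median added gives 8.8 kcal/mol, 1.7 kcal/mol from the 7.1 kcal/mol at B3LYP-D3(BJ)/def2-SVP: within that allowance. The def2-SVP basis is too small for the bonds of oxidised sulfur. With the geometries unchanged, a better level, ωB97M-V/def2-TZVP, gives this step a barrier of 18.7 kcal/mol.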